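`c1ccc(Cc2cc[c:1]([N:3]=[N+:4]=[N-:8])[n:2]c2)cc1`

One bond has to be made in this step, N2-N8, and as drawn none has to be broken outright: C1-N3 and N4-N8 join the same atoms on both sides of the arrow. A sceptic wants to check that on the structures themselves ahead of anything else, and here they are: `c1ccc(Cc2cc[c:1]([N:3]=[N+:4]=[N-:8])[n:2]c2)cc1>>c1ccc(Cc2cc[c:1]3[n:3][n:4][n:8][n:2]3c2)cc1`. As drawn, from left to right, this step is an azide-tetrazole ring closure.

On the left stands a six-membered ring with one nitrogen in it, and a benzyl group is attached to that ring. On the right a five-membered ring is fused to the six-membered one. The atoms of this new ring are C1, N3, N4, N8 and N2. In the left structure C1 carries the chain N3, N4, N8, and N2 is the ring nitrogen bonded to C1. N8 is the end of that chain; as drawn it carries the formal negative charge, and N4 carries the formal positive charge. The right structure is drawn with no formal charges at all. The benzyl group stands outside the list of bonds that change.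

What has to be known, then? Four things, and a drawing settles none of them. How many stages does the path have? How high is the barrier on the way from the left structure to the right one? Where on the path does the transition state lie? And how do the two ends of the path stand against each other in energy?

Each answer depends on the terms in which it is given. The level is B3LYP-D3(BJ)/def2-SVP in the gas phase and the energies are given in electronic energy, unless something else is named; a barrier is counted from the minimum at the reactant end of the path. By bond order is meant the Wiberg bond order in the IAO basis.

A sceptic asks for the count of stages ahead of everything else, since it tells how many tops there are to look for. The path has a single stage.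

The part to follow is the stretch in which the bonds change, starting from the reactant side. The atoms to watch are N2 and N8, the pair that the new bond joins. At 26% of the stretch of the path in which the bonds change the electronic energy at B3LYP-D3(BJ)/def2-SVP in the gas phase is 18.8 kcal/mol above the minimum at the reactant end of the path, with N2-N8 at 2.20 Å (bond order 0.24).

The next thing to ask about is the top of the path. How high is it? The climb comes out as a barrier of 20.3 kcal/mol in electronic energy above the minimum at the reactant end of the path at B3LYP-D3(BJ)/def2-SVP in the gas phase. A single figure invites a check, and beside it stands a barrier of 19.9 kcal/mol in electronic energy above the minimum at the reactant end of the path at ωB97M-V/def2-TZVP//B3LYP-D3(BJ)/def2-SVP in the gas phase.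

Where on the stretch does that top lie, and how far have the bond changes come there? The transition state comes at 47% of the stretch of the path in which the bonds change. Judged by how far the bond changes have come, the transition state is early.

The new bond has its own mark on the same stretch. N2-N8 reaches half of its change at 60% of the stretch of the path in which the bonds change.

One more look at the atoms N2 and N8 is in order, now on the other side of the top. At 76% of the stretch of the path in which the bonds change the electronic energy at B3LYP-D3(BJ)/def2-SVP in the gas phase is 15.2 kcal/mol above the minimum at the reactant end of the path, with N2-N8 at 1.67 Å (bond order 0.83). At 76% of that stretch the path is not yet at its end: the energy there lies 14.5 kcal/mol above the minimum at the product end of the path. The step as a whole has a reaction energy in electronic energy between the minima at the two ends of the path at B3LYP-D3(BJ)/def2-SVP in the gas phase that comes to 0.7 kcal/mol. B3LYP-D3(BJ)/def2-SVP puts this step's reaction energy too high: on the same geometries ωB97M-V/def2-TZVP gives -5.2 kcal/mol. In electronic energy the step is therefore downhill, not uphill.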